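`CC(=O)[C:4](=[O:7])[CH2:2][SiH:6](C)C>>CC(=O)[C:4]([O:7][SiH:6](C)C)=[CH2:2]`

`C[SiH:6](C)[CH2:2][CH:4]=[O:7]>>C[SiH:6](C)[O:7][CH:4]=[CH2:2]`

The two reactions drawn here belong to one class: read from left to right, each is a 1,3-shift of a silyl group from carbon to oxygen.

A single group separates the two structures: C4 bears an acetyl group in the acetyl member and a hydrogen atom in the hydrogen member. The reactant of the acetyl member is a diketone, its two carbonyl carbons bonded to each other; that of the hydrogen member is an aldehyde. In each, C4 carries the carbonyl oxygen O7 and is joined to the methylene carbon C2, which bears a dimethylsilyl group through Si6. In both reactions Si6-O7 forms and Si6-C2 breaks; C4-O7 drops to a single bond and C2-C4 rises to a double bond. The varied group stands on C4, an atom that keeps its three neighbours as drawn and lies next to both C2 and O7. Each product is a silyl enol ether, with the dimethylsilyl group on O7 and a terminal methylene at C2; in the product of the acetyl member, the acetyl group remains on C4.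

Both members' barriers are counted from the reactant at its lowest located minimum; gaps of 1.0 kcal/mol or less are left uncalled; the numbers compared are barriers at B3LYP-D3(BJ)/def2-SVP in the gas phase; one set of geometries, from B3LYP-D3(BJ)/def2-SVP, serves both kinds of energy, and the harmonic frequencies come from there too; a free energy here means 298.15 K and an ideal gas at 1 atm for every molecule.

The acetyl member's barrier stands at 36.6 kcal/mol and the hydrogen member's at 35.0 kcal/mol in electronic energy: the two lie 1.6 kcal/mol apart, and the hydrogen member has the lower barrier.

For the acetyl member the barrier in free energy is 36.8 kcal/mol, for the hydrogen member it is 35.3 kcal/mol, a gap of 1.5 kcal/mol with the hydrogen member as the lower.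

Going from electronic energy to free energy, the barrier of the acetyl member moves by +0.2 kcal/mol, that of the hydrogen member by +0.3 kcal/mol; taken as the hydrogen member's barrier less the acetyl member's, the gap is -1.6 kcal/mol in electronic energy and -1.5 kcal/mol in free energy, a move of 0.1 kcal/mol.

Among 196 counted pairs that 185 reactions of the class form, a barrier's move has a median size of 0.4 kcal/mol, a gap's move one of 0.5 kcal/mol, and eight of ten gaps move by no more than 0.9 kcal/mol; the order that is called in electronic energy, in 127 pairs, stands in free energy in 105, is turned round in none and is too close to call in 22; the count takes in this pair too.

Should a further pair of this class come up, the gap in electronic energy carries over to free energy as it is, within 0.9 kcal/mol in eight cases of ten; a barrier by itself moves by 0.4 kcal/mol in the median, no further than a gap (0.5 kcal/mol); what is counted is what the change of the kind of energy does to a pair's gap, not the error of the harmonic treatment.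

Worked on this pair: a move of 0.1 kcal/mol, within the allowance of 0.9 kcal/mol; and the order stands: the lower barrier is the hydrogen member's in electronic energy and in free energy.

How often such an estimate holds was counted on some computed cases of the class; for further cases it may hold less often.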